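`C1CC1[N+:8](=[CH2:5])[O-:6].FC[C:3]#[CH:7]>>FC[C:3]1=[CH:7][CH2:5][N:8](C2CC2)[O:6]1`

`C1CC1[N+:8](=[CH2:5])[O-:6].FC(F)(F)C[C:3]#[CH:7]>>FC(F)(F)C[C:3]1=[CH:7][CH2:5][N:8](C2CC2)[O:6]1`

Each of the two reactions drawn here, read from left to right, is a 1,3-dipolar cycloaddition of a nitrone to an alkyne.

The single change between the two structures lies in the side chain of the alkyne: the fluoro member has a fluorine atom on the methylene bonded to C3, and the trifluoromethyl member has a trifluoromethyl group on that same methylene. This methylene takes part in no bond change, and the changed group stands on it, one carbon away from C3, which takes on a new bond. The nitrone is the same in both reactions: N8 bears a cyclopropyl ring and a formal positive charge, is double-bonded to the methylene carbon C5, and is single-bonded to O6, which bears a formal negative charge. The alkyne is terminal: C7 carries a hydrogen, and C3 carries the side chain. In both reactions two new bonds form, C5-C7 and O6-C3, and no bond breaks outright. The C5-N8 bond drops to a single bond, and the C7-C3 triple bond becomes a double bond. Each product is a neutral five-membered ring running through O6, N8, C5, C7 and C3, with the cyclopropyl ring still on N8 and the side chain still on C3.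

Electronic energy and the level B3LYP-D3(BJ)/def2-SVP apply to every barrier here; a barrier means, for both members, the height above the separated molecules; both media use one set of geometries, optimised in the gas phase; gaps of 1.0 kcal/mol or less are left uncalled. In the gas phase, the fluoro member has a barrier of 5.4 kcal/mol and the trifluoromethyl member one of 6.7 kcal/mol; between the two lies a gap of 1.3 kcal/mol, the fluoro member being the lower. The fluoro member comes to a barrier of 7.0 kcal/mol in a conductor-like polarizable continuum model of toluene, the trifluoromethyl member to one of 8.5 kcal/mol; between the two lies a gap of 1.5 kcal/mol, the fluoro member being the lower. The fluoro member's barrier moves by +1.6 kcal/mol from the gas phase to the conductor-like model of toluene, the trifluoromethyl member's by +1.8 kcal/mol; the trifluoromethyl member's barrier less the fluoro member's makes a gap of +1.3 kcal/mol before the change and of +1.5 kcal/mol after, a move of 0.2 kcal/mol. Taking the counted pairs of the class together, 334 pairs of 339 reactions, barriers move by 2.2 kcal/mol in the median, gaps by 0.2 kcal/mol, each taken without its sign; in eight of ten pairs the gap moves by 0.5 kcal/mol at most; 224 of the pairs have a gap that is called in the gas phase: in the conductor-like model of toluene the order is kept in 210 of these, turned round in none and too close to call in 14; this pair is among those counted. When a further pair of the class is taken up, the estimate of the gap in the conductor-like model of toluene is the gap in the gas phase, to within 0.5 kcal/mol in eight cases of ten; a barrier by itself moves by 2.2 kcal/mol in the median, at least twice as far as a gap (0.2 kcal/mol); none of these numbers says how accurate the continuum model is. This pair's own move of the gap, 0.2 kcal/mol, lies within the 0.5 kcal/mol that covers eight cases of ten; the fluoro member has the lower barrier in the gas phase and in the conductor-like model of toluene alike: the order holds.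

How often such an estimate holds was counted on some computed cases of the class; for further cases it may hold less often.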